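`C1C(CCC1)Oc1c(OC)c[cH:8][c:9](c1)[C@:6]1([C:2]#N)[CH2:7][CH2:1][C@@H:4]([C:3](OC)=O)[CH2:5][CH2:10]1`

The part that moves is the ring C6-C7-C1-C4-C5-C10 of this molecule: `C1C(CCC1)Oc1c(OC)c[cH:8][c:9](c1)[C@:6]1([C:2]#N)[CH2:7][CH2:1][C@@H:4]([C:3](OC)=O)[CH2:5][CH2:10]1`. What happens here is a cyclohexane ring passing out of its chair. The ring is a saturated carbocycle with substituents at C6 and C4, which face each other across it. The source of both geometries and energies is the neural network potential OrbMol v2. C6 is quaternary: besides its ring neighbours C7 and C10, it bears the aryl ring through C9 and the nitrile through C2. C4 bears a hydrogen and, through C3, a methyl ester. The aryl ring carries a methoxy group para to C9 and a cyclopentyloxy group meta to it. The chair is the one in which C9 on C6 is equatorial, C2 on C6 is axial and C3 on C4 is equatorial. The path starts from this chair, which need not be the lower one.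

The forecaster took the bare cyclohexane ring as the baseline, reasoning that leaving a chair meant passing a half-chair-like region with eclipsed bonds before reaching a shallow twist-boat basin. At C6, the aryl group was seen to begin comfortably equatorial and stay pointed outward, while the axial nitrile seemed too slim and linear for its contacts with the axial hydrogens across the ring to matter much, and twisting promised little relief. The quaternary C6 threatened to worsen eclipsing around C6-C7 and C6-C10, but the forecaster reasoned that the path could place its most eclipsed segment around C1-C4 or C4-C5, leaving the barrier near the parent value or a little below it. The ester on C4 was judged able to stay pseudo-equatorial in the twist-boat, with its carbonyl rotating freely out of any contact. The nitrile and ester lay on the same ring face and were thought to move somewhat closer in the twist-boat, but the forecaster counted the resulting electrostatic effect as minor. The aryl ring was expected to rotate a little to ease contact with hydrogens on C7 and C10, and the methoxy and cyclopentyloxy groups were treated as spectators. Overall, the forecaster settled on a barrier and an end point each a little below those of the bare ring.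

The ring begins as a chair and ends as a twist-boat. C9-C6 turns as well on the way. The total pucker of the ring is 0.57 Å in the chair, 0.58 Å at the transition state and 0.79 Å in the twist-boat. Gas-phase electronic energy is meant, measured from the starting form, if nothing else is said. The path requires a climb of 11.7 kcal/mol in electronic energy to the saddle point. The path was followed from a single starting conformer. The guess of 10.5 kcal/mol for the barrier in electronic energy was 1.2 kcal/mol too low. The thermal treatment gives 12.0 kcal/mol as the free energy of activation at 298 K (Grimme's treatment of low modes). The potential was trained to match ωB97M-V/def2-TZVPD. The twist-boat faces a barrier of 6.2 kcal/mol in electronic energy for the way back. The end lies 5.5 kcal/mol above the start in electronic energy. In free energy at 298 K, the end minus the start is 6.1 kcal/mol. For the end minus the start in electronic energy the forecast was 5.2 kcal/mol, 0.3 kcal/mol too low. This is the first leg of a ring inversion; the way on to the other chair was not computed.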